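One bond has to be made in `N#CC/[N:7]=[CH:5]/[C:8](C(F)(F)F)=[N+:3]=[N-:9]>>N#CC[n:7]1[cH:5][c:8](C(F)(F)F)[n:3][n:9]1`, N7-N9, and none has to be broken outright. Both partners of the new bond are nitrogen atoms, and they stand at the two ends of an open chain of five atoms running N7, C5, C8, N3, N9. N7 carries a cyanomethyl group and is joined by a double bond to C5, the one chain carbon that bears a hydrogen. C5 is joined by a single bond to C8, which carries the trifluoromethyl group and a double bond to N3. N3 is joined by a double bond to the terminal N9. N3 bears a formal positive charge and N9 a formal negative charge, and together these two atoms and C8 make up the diazo group. Joining N7 to N9 closes a ring of five atoms, in which three nitrogen atoms stand in an unbroken row, N3, N9 and N7. The right-hand structure carries no formal charges. The cyanomethyl group stays on N7, the trifluoromethyl group stays on C8, and C5 keeps its hydrogen. The atoms on the two sides are the same, and nothing leaves the molecule. The step drawn here, read from left to right, is a ring closure of an alpha-diazoimine to a 1,2,3-triazole.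

For the energies that come next, here the level is B3LYP-D3(BJ)/def2-SVP in the gas phase, energies are told in electronic energy and a barrier is measured from the minimum at the reactant end of the path, save where something else is named. Throughout, bond orders are Wiberg bond orders in the IAO basis. The path runs in one stage. The pair of atoms to watch is N7 and N9, the two ends of the chain. 1% into the stretch of the path in which the bonds change, the electronic energy at B3LYP-D3(BJ)/def2-SVP in the gas phase stands at 5.5 kcal/mol above the minimum at the reactant end of the path; N7-N9 is 2.62 Å long (bond order 0.13).

How high is the climb? The calculation places the saddle point at a 7.6 kcal/mol barrier at B3LYP-D3(BJ)/def2-SVP in the gas phase, in electronic energy, above the minimum at the reactant end of the path, beside a 9.8 kcal/mol barrier at ωB97M-V/def2-TZVP//B3LYP-D3(BJ)/def2-SVP in the gas phase, in electronic energy, above the minimum at the reactant end of the path. Where does the transition state lie? 35% of the stretch of the path in which the bonds change lies before the transition state. How far has the bond change come at that saddle point? Judged by how far the bond change has come at the transition state, 24% (under 40% early, over 60% late), the transition state is early; the per cent of the stretch says where it lies on the way, which is another measure. Where on the way does the new bond between N7 and N9 reach the midpoint of its change? N7-N9 reaches half of its change at 63% of the stretch of the path in which the bonds change.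

The atoms to look at once again are N7 and N9, now joined in the ring that is closing. 75% into the stretch of the path in which the bonds change, the electronic energy at B3LYP-D3(BJ)/def2-SVP in the gas phase stands at 1.9 kcal/mol above the minimum at the reactant end of the path; N7-N9 is 1.73 Å long (bond order 0.81). The path goes on beyond the point at 75% of that stretch: the energy there is still 20.0 kcal/mol above the minimum at the product end of the path. The step as drawn carries a reaction energy of -18.1 kcal/mol at B3LYP-D3(BJ)/def2-SVP in the gas phase, in electronic energy, between the minima at the two ends of the path.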